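`CO[c:3]1[cH:6][cH:1]oc(=O)[cH:9]1.C[C:7]#[C:5]Br>>CO[C:3]1=[CH:6][C@@H:1]2OC(=O)[C@H:9]1[C:5](Br)=[C:7]2C`

`CO[c:3]1[cH:6][cH:1]oc(=O)[cH:9]1.CO[C:5]#[C:7]C>>CO[C:3]1=[CH:6][C@H:1]2OC(=O)[C@@H:9]1[C:5](OC)=[C:7]2C`

As drawn, from left to right, either reaction is a Diels-Alder reaction of a 2-pyrone with an alkyne.

The bromo member and the methoxy member differ in a single group, the one on C5 of the alkyne: a bromine atom in the bromo member, a methoxy group in the methoxy member. The other alkyne carbon, C7, carries a methyl group in both. The pyrone is the same in both reactions: a six-membered ring of five carbons and one oxygen, with a carbonyl group beside the ring oxygen and a methoxy group on C3. Within this ring, C9, C3, C6 and C1 make up the diene, with C9 and C1 as its ends; C1 is bonded to the ring oxygen, C9 to the carbonyl carbon. In both reactions two bonds form, C9-C5 and C1-C7, and no bond breaks as drawn. The changed group therefore stands directly on an atom that gains a bond. C3-C6 rises to a double bond, C9-C3 and C6-C1 each drop to a single bond, and the C5-C7 triple bond becomes a double bond. Each product is a bicyclic lactone with C1 and C9 as bridgeheads, joined by three two-atom bridges: the ring oxygen with the carbonyl carbon, C6 with C3, and C7 with C5.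

Electronic energy and the gas phase hold for every barrier here; one set of geometries, from B3LYP-D3(BJ)/def2-SVP, serves both levels; no lower barrier is named where the two lie within 1.0 kcal/mol; both members' barriers are counted from the separated molecules.

At B3LYP/def2-SVP, the bromo member has a barrier of 33.7 kcal/mol and the methoxy member one of 32.1 kcal/mol: the methoxy member has the lower one, by 1.6 kcal/mol.

The bromo member's barrier stands at 23.2 kcal/mol and the methoxy member's at 22.2 kcal/mol at B3LYP-D3(BJ)/def2-SVP; at 1.0 kcal/mol apart the two are too close to call.

The barriers move by -10.5 kcal/mol for the bromo member and by -9.9 kcal/mol for the methoxy member between B3LYP/def2-SVP and B3LYP-D3(BJ)/def2-SVP; the methoxy member's barrier less the bromo member's makes a gap of -1.6 kcal/mol before the change and of -1.0 kcal/mol after, a move of 0.6 kcal/mol.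

Among 533 counted pairs that 315 reactions of the class form, the median size of a barrier's move is 9.3 kcal/mol, that of a gap's move 0.9 kcal/mol; 2.0 kcal/mol or less holds for eight of ten gaps; counted over the 329 pairs whose gap is called at B3LYP/def2-SVP: the same order at B3LYP-D3(BJ)/def2-SVP in 238, the other order in 6, too close to call in 85; the count holds this pair too.

Should a further pair of this class come up, the gap at B3LYP/def2-SVP carries over to B3LYP-D3(BJ)/def2-SVP as it is, within 2.0 kcal/mol in eight cases of ten; a barrier by itself moves by 9.3 kcal/mol in the median, at least twice as far as a gap (0.9 kcal/mol); none of these numbers says how accurate either level is.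

Here the gap moves by 0.6 kcal/mol and so lies within the 2.0 kcal/mol that eight of ten keep; the order of the two is called at B3LYP/def2-SVP and too close to call at B3LYP-D3(BJ)/def2-SVP.

How often such an estimate holds was counted on some computed cases of the class; for further cases it may hold less often.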